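`CO/[CH:6]=[CH:5]/[CH:8]=[CH:9]\[CH2:1]F`

Fluorine sits on C1, the saturated carbon that also bears H1, and a methoxy group sits on C6, the other end of the five-carbon chain C1, C9, C8, C5, C6, as `CO/[CH:6]=[CH:5]/[CH:8]=[CH:9]\[CH2:1]F>>CO[CH2:6]/[CH:5]=[CH:8]\[CH:9]=[CH:1]\F` shows. C9-C8 and C5-C6 are drawn double in the reactant, and the oxygen on C6 makes that end an enol ether. The step drawn here, read from left to right, is a [1,5]-sigmatropic hydrogen shift. H1-C1 breaks and H1-C6 forms. C9-C8 and C5-C6 drop to a single bond, while C1-C9 and C8-C5 rise to a double bond. In the product, C6 is saturated and still bears the methoxy group, and C1 is a vinylic carbon bearing fluorine.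

The forecaster reasoned, mistakenly, that the methoxy group should raise the electron density at C6 and so make that carbon a better acceptor for the migrating hydrogen; the group in fact raises the density at C5 and C9. Fluorine on C1 was expected to make H1-C1 somewhat more acidic. The forecaster judged that this supposed push-pull pairing should bring the barrier somewhat below that of the unsubstituted parent. The forecaster argued that the geometric demand of the cyclic transition state should remain the main cost. The forecaster reasoned that the reactant should owe strong stabilization to its enol ether in conjugation with the diene. The product was expected to lose that conjugation and to gain less from its vinyl fluoride. The forecaster concluded that the step should be uphill.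

Putting numbers on these questions needs a stated setting. The setting, unless another is named: electronic energy, ωB97M-V/def2-TZVP//B3LYP-D3(BJ)/def2-SVP, the gas phase, with a barrier measured from the reactant at its lowest located minimum. The calculation gives a 39.7 kcal/mol barrier at ωB97M-V/def2-TZVP//B3LYP-D3(BJ)/def2-SVP in the gas phase, in electronic energy, above the reactant at its lowest located minimum. The blind forecast of 34.0 kcal/mol for the barrier in electronic energy above the reactant at its lowest located minimum at ωB97M-V/def2-TZVP//B3LYP-D3(BJ)/def2-SVP in the gas phase was 5.7 kcal/mol too low.

Zero-point energy is the vibrational energy that a molecule keeps even in its lowest vibrational state. Electronic energy with zero-point energy comes to a 36.4 kcal/mol barrier at ωB97M-V/def2-TZVP//B3LYP-D3(BJ)/def2-SVP in the gas phase, in electronic energy with zero-point energy, above the reactant at its lowest located minimum. Enthalpy stands at a 35.8 kcal/mol barrier at ωB97M-V/def2-TZVP//B3LYP-D3(BJ)/def2-SVP in the gas phase, in enthalpy, above the reactant at its lowest located minimum. Free energy in the harmonic treatment comes to a 37.6 kcal/mol barrier at ωB97M-V/def2-TZVP//B3LYP-D3(BJ)/def2-SVP in the gas phase, in free energy (harmonic, 1 atm), above the reactant at its lowest located minimum. A separate treatment of the low modes brings a 37.2 kcal/mol barrier at ωB97M-V/def2-TZVP//B3LYP-D3(BJ)/def2-SVP in the gas phase, in free energy (low modes after Grimme, 1 atm), above the reactant at its lowest located minimum. On the other standard state, the two free energies come to a 37.6 kcal/mol barrier at ωB97M-V/def2-TZVP//B3LYP-D3(BJ)/def2-SVP in the gas phase, in free energy (harmonic, 1 M), above the reactant at its lowest located minimum and a 37.2 kcal/mol barrier at ωB97M-V/def2-TZVP//B3LYP-D3(BJ)/def2-SVP in the gas phase, in free energy (low modes after Grimme, 1 M), above the reactant at its lowest located minimum.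

The same geometries can be taken to other levels. The barrier in electronic energy above the reactant at its lowest located minimum in the gas phase, always with the saddle point and the minima on both sides as optimised at B3LYP-D3(BJ)/def2-SVP, comes to 37.1 kcal/mol at B3LYP-D3(BJ)/def2-SVP, 35.4 kcal/mol at PBE0-D3(BJ)/def2-SVP, 38.8 kcal/mol at ωB97X-D/6-311+G(d,p), 38.9 kcal/mol at ωB97X-D/def2-TZVP and 39.7 kcal/mol at ωB97M-V/def2-TZVP. Turning to the shifts, with B3LYP-D3(BJ)/def2-SVP as the reference, PBE0-D3(BJ)/def2-SVP//B3LYP-D3(BJ)/def2-SVP gives a barrier, counted from the reactant at its lowest located minimum, that is 1.7 kcal/mol lower, in electronic energy in the gas phase. Next, with B3LYP-D3(BJ)/def2-SVP as the reference, ωB97X-D/6-311+G(d,p)//B3LYP-D3(BJ)/def2-SVP gives a barrier, counted from the reactant at its lowest located minimum, that is 1.7 kcal/mol higher, in electronic energy in the gas phase. The remaining comparison is that with B3LYP-D3(BJ)/def2-SVP as the reference, ωB97X-D/def2-TZVP//B3LYP-D3(BJ)/def2-SVP gives a barrier, counted from the reactant at its lowest located minimum, that is 1.8 kcal/mol higher, in electronic energy in the gas phase.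

The step closes with a 5.0 kcal/mol reaction energy at ωB97M-V/def2-TZVP//B3LYP-D3(BJ)/def2-SVP in the gas phase, in electronic energy, between the minima at the two ends of the path. The calculation also has a 5.0 kcal/mol reaction energy at B3LYP-D3(BJ)/def2-SVP in the gas phase, in electronic energy, between the minima at the two ends of the path. Beside these stands a 4.4 kcal/mol reaction energy at ωB97M-V/def2-TZVP//B3LYP-D3(BJ)/def2-SVP in the gas phase, in electronic energy, between the reactant and the product, each at its lowest located minimum. The blind forecast of 3.0 kcal/mol for the reaction energy in electronic energy between the reactant and the product, each at its lowest located minimum at ωB97M-V/def2-TZVP//B3LYP-D3(BJ)/def2-SVP in the gas phase was 1.4 kcal/mol too low, which counts as a hit.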